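Question: how far along its path does the saddle point of this step lie, and where does that place the step among the others of its class?

At the reactant end of the path every bond is still as drawn in `C[C@@:6]1(c2ccc(Br)cc2)[CH:1]=[CH:7][CH2:9][S:8]1(=O)=O`, a five-membered ring made up of C6, C1, C7, C9 and S8. The reaction as drawn is `C[C@@:6]1(c2ccc(Br)cc2)[CH:1]=[CH:7][CH2:9][S:8]1(=O)=O>>C/[C:6](c1ccc(Br)cc1)=[CH:1]/[CH:7]=[CH2:9].O=[S:8]=O`. As drawn, from left to right, this step is a cheletropic loss of sulfur dioxide from a 3-sulfolene to a diene.

Take the ring atom by atom. S8 is the sulfur, and it carries two oxygen atoms, each drawn with a double bond. Its two remaining bonds go to the carbons on either side of it, C6 and C9. C9 is a methylene carbon with two hydrogens, and its other ring neighbour is C7. C6 carries no hydrogen: its four bonds go to S8, to C1, to a methyl group and to a phenyl ring. That phenyl ring has a bromine atom para to its link with C6, and C6 is a stereocentre in the reactant. Between C6 and C9 lie C1 and C7, each with one hydrogen, and these two are joined by the one carbon-carbon double bond of the ring. C1 is the neighbour of C6, and C7 is the neighbour of C9.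

Now the changes. C6-S8 breaks, and C9-S8 breaks. The sulfur keeps both its oxygens and leaves as `O=[S:8]=O`. The four carbons C6, C1, C7 and C9 stay linked as an open chain, the diene `C/[C:6](c1ccc(Br)cc1)=[CH:1]/[CH:7]=[CH2:9]`. In that chain C6-C1 rises to a double bond, C7-C9 rises to a double bond, and C1-C7 drops to a single bond. The methyl group and the bromophenyl ring stay on C6, which is now a doubly bonded carbon, and C9 is a methylene end. The bonds to sulfur are the two that break, and the question comes down to them: how far have C6-S8 and C9-S8 come at the saddle point?

How far a bond has come means the share that it has made of its change in Wiberg bond order between the path's two ends; energies are electronic, at B3LYP-D3(BJ)/def2-SVP, in the gas phase, counted from the minimum at the reactant end of the path. The barrier comes to 17.5 kcal/mol, the reaction energy to -1.2 kcal/mol. The saddle point has C6-S8 at 2.48 Å (bond order 0.25) and C9-S8 at 2.24 Å (bond order 0.39). The 408 steps of its class, computed alike, have a median of 54% for how far the two breaking bonds have come at the saddle point, and eight of ten lie between 50% and 58%; here it is 57% on the mean: this step lies at the upper edge of that span, within a point of its end. These steps split at their median reaction energy, +1.1 kcal/mol: the half with the lower reaction energies has its saddle points at a median of 54%, the other half at 55%: within a point of each other: in this class the two halves do not part; this step is of the half with the lower reaction energies. Over 87 classes computed alike the classes' saddle points lie at a median of 27% in the most downhill third of the classes, by their median reaction energies (-107.9 kcal/mol to -31.5 kcal/mol), of 39% in the middle third and of 51% in the third at the uphill end (-9.5 kcal/mol to +39.7 kcal/mol); this step's class, at +1.1 kcal/mol, stands in the last third; for related steps textbooks know this direction, the more downhill the earlier the saddle point, as the Hammond postulate. A next step of this step's class has 4 points to allow for around the class's median: eight of ten or more of its steps keep within that. With the geometries unchanged, a better level, ωB97M-V/def2-TZVP, gives this step a barrier of 31.6 kcal/mol and a reaction energy of +10.5 kcal/mol. In electronic energy the step is therefore uphill, not downhill. At ωB97M-V/def2-TZVP the median reaction energy for this step's class would be about +14 kcal/mol in place of +1.1 kcal/mol.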